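The bonds to be made and broken are read from the labelled reaction: `[H]/N=[C:5](\C/[C:3](C(=O)O)=[N:9]/[H])[CH2:2][OH:8]>>[O:8]=[CH2:2].[H]/N=[C:5]1\C[C:3]1(C(=O)O)[NH2:9]`. The steps of one class all share one pattern of changing bonds between the same elements; in this step a carbon-carbon bond forms, a hydrogen-nitrogen bond forms, a carbon-carbon bond breaks, a hydrogen-oxygen bond breaks, a carbon-oxygen single bond becomes a double bond and a carbon-nitrogen double bond becomes a single bond; the members are steps that start from one molecule, taken from a public data set and computed anew. The class takes in which changing bonds share an atom and leaves out all else in a structure; in size the members go up to 10 non-hydrogen atoms.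

C3-C5 and N9-H8 have to be made, and C2-C5 and O8-H8 have to be broken. C2-O8 rises to a double bond and C3-N9 drops to a single bond. The starting molecule is an uncharged open chain with no ring drawn in it. C3 and C5 are both imine carbons, and one methylene carbon links them. C3 carries a carboxylic acid group and the imine nitrogen N9, which has one hydrogen. C5 carries its own imine nitrogen, also with one hydrogen, and a hydroxymethyl group made up of C2, O8 and H8. C2 has two hydrogens, and H8 is the hydroxyl hydrogen on O8. The new bond from C3 to C5 spans the methylene carbon, and the new bond to H8 is on the nitrogen at C3. At the saddle point C3, C5, C2, O8, H8 and N9 form a ring of six atoms. One molecule gives two. C2 and O8 make up formaldehyde, `C=O`. What is new in the other product, `[H]/N=[C:5]1\C[C:3]1([NH2:9])C(=O)O`, is a three-membered carbon ring of C3, C5 and the methylene carbon. C3 now bears the carboxylic acid group and an amino group, and C5 bears the imine nitrogen.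

B3LYP-D3(BJ)/def2-SVP, gas phase, for energies, geometries and harmonic frequencies alike; in this class one molecule passes through the saddle point, and both barriers count from the minimum at the reactant end of the path. At absolute zero the vibrations still hold energy, the zero-point energy; its change up to the saddle point corrects the electronic barrier. -4.1 kcal/mol: that is the correction of this step, whose barrier is 68.3 kcal/mol in electronic energy and 64.2 kcal/mol with zero-point energy. 30 steps of the class are counted: their median correction is -3.0 kcal/mol, and four of five run from -4.1 kcal/mol to -2.1 kcal/mol; this step's correction lies at the lower end of that range. With 3.0 kcal/mol taken off, the electronic barrier met the barrier with zero-point energy within 1.1 kcal/mol in at least four of five counted steps; the same serves for a further step of the class. 68.3 kcal/mol less 3.0 kcal/mol leaves 65.3 kcal/mol; computed: 64.2 kcal/mol; the gap, 1.1 kcal/mol, lies inside the margin.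

How often such an estimate holds was counted on some computed cases of the class; for further cases it may hold less often.

On the same geometries the more reliable ωB97M-V/def2-TZVP gives this step an electronic barrier of 76.7 kcal/mol.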